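`CO[B:7](OC)[CH2:8][C:3](c1cccc(C#N)c1)=[O:1]`

Boron B7 carries two methoxy groups and is bound to the methylene carbon C8. C8 stands next to the carbonyl carbon C3, which bears the oxygen O1 and a benzene ring with a cyano group at the meta position. The step is drawn as `CO[B:7](OC)[CH2:8][C:3](c1cccc(C#N)c1)=[O:1]>>CO[B:7](OC)[O:1][C:3](c1cccc(C#N)c1)=[CH2:8]`. The step drawn here, read from left to right, is a 1,3-shift of boron from carbon to oxygen in an alpha-boryl ketone.

Which bonds change? On the right, B7 stands on O1 and C8 has become a methylene end. B7-O1 forms and B7-C8 breaks, while C3-O1 drops to a single bond and C8-C3 rises to a double bond.

How hard should that be, judged from the structures alone? The forecaster reasoned that the lone pair of O1 would feed the empty p orbital on boron. It expected the electrons of B7-C8 to flow toward the new double bond. The methoxy oxygens should partly fill that same orbital and raise the barrier somewhat. The forecaster expected the closeness of boron to O1 to help the shift. The cyano group should ease the negative charge building on O1.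

Where should the step end? The forecaster reasoned that a much stronger boron-oxygen bond would replace the carbon-boron bond. It expected this gain to outweigh the loss of the strong carbonyl, with the step running clearly downhill.

What does the calculation give for the climb? What follows is electronic energy at ωB97M-V/def2-TZVP on geometries from B3LYP-D3(BJ)/def2-SVP in the gas phase wherever nothing else is named, with each barrier counted from the minimum at the reactant end of the path. The climb to the saddle point comes to a 27.7 kcal/mol barrier in electronic energy above the minimum at the reactant end of the path at ωB97M-V/def2-TZVP//B3LYP-D3(BJ)/def2-SVP in the gas phase. On its height, the blind forecast of 20.0 kcal/mol for the barrier in electronic energy above the minimum at the reactant end of the path at ωB97M-V/def2-TZVP//B3LYP-D3(BJ)/def2-SVP in the gas phase lies 7.7 kcal/mol under the calculated value.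

How far does this figure depend on the method used for the energy? The barrier in electronic energy above the minimum at the reactant end of the path in the gas phase, always with the saddle point and the minima on both sides as optimised at B3LYP-D3(BJ)/def2-SVP, comes to 30.0 kcal/mol at B3LYP-D3(BJ)/def2-SVP, 27.2 kcal/mol at M06-2X/6-31G(d), 31.8 kcal/mol at ωB97X-D/6-311+G(d,p) and 27.7 kcal/mol at ωB97M-V/def2-TZVP. Two of these methods can be set beside the one that made the geometries. In electronic energy in the gas phase, the change from B3LYP-D3(BJ)/def2-SVP to M06-2X/6-31G(d)//B3LYP-D3(BJ)/def2-SVP lowers the barrier, counted from the minimum at the reactant end of the path, by 2.8 kcal/mol, while in electronic energy in the gas phase, the change from B3LYP-D3(BJ)/def2-SVP to ωB97X-D/6-311+G(d,p)//B3LYP-D3(BJ)/def2-SVP raises the barrier, counted from the minimum at the reactant end of the path, by 1.8 kcal/mol.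

Where does the step lead? The path ends with a -9.3 kcal/mol reaction energy in electronic energy between the minima at the two ends of the path at B3LYP-D3(BJ)/def2-SVP in the gas phase. The calculation also gives a -8.8 kcal/mol reaction energy in electronic energy between the minima at the two ends of the path at ωB97M-V/def2-TZVP//B3LYP-D3(BJ)/def2-SVP in the gas phase. The blind forecast of -14.0 kcal/mol for the reaction energy in electronic energy between the minima at the two ends of the path at ωB97M-V/def2-TZVP//B3LYP-D3(BJ)/def2-SVP in the gas phase lies 5.2 kcal/mol under the calculated value.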